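Question: how does the allyl group of `[CH2:9]=[CH:3][CH2:8][N+:6](C)(C)[O-:4]` pass from nitrogen to oxygen to give `C=CCON(C)C`, and what does the passage cost?

Read the structures as drawn. N6 is a quaternary nitrogen with a formal positive charge; it carries two methyl groups, the oxide oxygen O4 with its formal negative charge, and the methylene carbon C8 of an allyl group. C8 is joined to C3, and C3 is doubly bonded to the terminal methylene C9. The allyl chain bears nothing but hydrogen. In the product O4 is attached to C9, N6 is neutral, and the double bond stands between C3 and C8. Two sigma bonds are therefore at stake: C9-O4 forms and C8-N6 breaks. Meanwhile C3-C8 rises to a double bond and C9-C3 drops to a single bond. The reacting atoms O4, N6, C8, C3 and C9 close a ring of five atoms at the transition state.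

What would one expect from this? The forecaster reasoned that a cyclic shift of this kind, with no conjugating substituent on the allyl group, should cost a moderate amount of energy. It reasoned that the bond from C8 to the ammonium centre was weak and would be strongly stretched at the saddle point. The forecaster expected the oxygen to be still approaching there, so that cleavage would be further along than formation.

Now the geometry. The calculation gives 2.18 Å for C9-O4 and 2.15 Å for C8-N6 at the transition state. For the forming bond, the forecast of 2.02 Å for C9-O4 came out 0.16 Å too short. For the breaking bond, the forecast of 2.08 Å for C8-N6 came out 0.07 Å too short, which counts as a hit.

How far has each bond come? For this question the bond orders are of Wiberg's kind, in the IAO basis and the charges are IAO charges, at B3LYP-D3(BJ)/def2-SVP. By that count C8-N6 has made 60% of its change in bond order at the transition state, while C9-O4 has made 31% of its change in bond order. As for the sequence, along the path C8-N6 changes before C9-O4, and the path has a single stage. On which bond has the lead: the blind forecast that C8-N6 would be further along than C9-O4 at the transition state holds: C8-N6 is further along than C9-O4 at the transition state. The allyl backbone is caught between its two drawings, with a bond order of 1.42 for C3-C8 at the transition state and a bond order of 1.54 for C9-C3.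

Where does the charge of the oxide go? The calculation gives O4 with a charge of -0.71 e at the reactant end of the path and O4 with a charge of -0.46 e at the transition state.

Finally the energies, for which the level is ωB97X-D/def2-TZVP//B3LYP-D3(BJ)/def2-SVP in the gas phase and the energies are given in electronic energy with zero-point energy, unless something else is named; a barrier is counted from the minimum at the reactant end of the path. The calculation gives an 18.2 kcal/mol barrier in electronic energy with zero-point energy above the minimum at the reactant end of the path at ωB97X-D/def2-TZVP//B3LYP-D3(BJ)/def2-SVP in the gas phase. The step ends with a reaction energy of -14.2 kcal/mol in electronic energy with zero-point energy between the minima at the two ends of the path at ωB97X-D/def2-TZVP//B3LYP-D3(BJ)/def2-SVP in the gas phase. On the height of the climb, the blind forecast of 22.0 kcal/mol for the barrier in electronic energy with zero-point energy above the minimum at the reactant end of the path at ωB97X-D/def2-TZVP//B3LYP-D3(BJ)/def2-SVP in the gas phase came out 3.8 kcal/mol too high.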